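In `[CH3:9]/[CH:1]=[CH:2]\[CH:4]=[N:6]\C1CC1` the imine nitrogen N6 carries a cyclopropyl group and a double bond to C4, which bears one hydrogen. Along the chain from C4 come C2 and C1, joined by a double bond and bearing one hydrogen each, and C1 carries the methyl carbon C9, one of whose hydrogens is H9. The reaction as drawn is `C1CC1/[N:6]=[CH:4]/[CH:2]=[CH:1]\[CH3:9]>>C1CC1[NH:6]/[CH:4]=[CH:2]\[CH:1]=[CH2:9]`. The step drawn here, read from left to right, is a [1,5] sigmatropic shift of hydrogen from a methyl group, cis to the imine carbon and facing the lone pair of nitrogen, to the nitrogen of a 1-azadiene, giving a dienamine. The C9-H9 bond breaks and the N6-H9 bond forms. C9-C1 rises to a double bond, C2-C4 rises to a double bond, C1-C2 drops to a single bond and C4-N6 drops to a single bond. In `[CH2:9]=[CH:1]/[CH:2]=[CH:4]\[NH:6]C1CC1` N6 now bears the former H9, and C9 is a methylene end. Both barriers are electronic energies in the gas phase, counted from the reactant at its lowest located minimum, on geometries from B3LYP-D3(BJ)/def2-SVP. 32.2 kcal/mol at M06-2X/def2-TZVP, 32.4 kcal/mol at ωB97M-V/def2-TZVP: this step's barrier moves by +0.2 kcal/mol between the two. In its class the 193 steps computed alike have a median move of +0.5 kcal/mol; eight of ten of those steps lie between +0.2 kcal/mol and +0.8 kcal/mol: this step lies at the lower edge of that span. The ωB97M-V/def2-TZVP barrier of a next step computed alike is estimated from its M06-2X/def2-TZVP barrier by adding the class's median, and 0.3 kcal/mol is the allowance: among the steps counted the allowance covered eight of ten or more. With no median added, this step's two barriers, 32.2 kcal/mol and 32.4 kcal/mol, are 0.2 kcal/mol apart; counting the median in, the sum is 32.7 kcal/mol, the distance 0.3 kcal/mol: within the allowance; on this step the median added makes the miss larger, not smaller. The 193 steps counted do not include this step.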